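The forecaster thought of a shuttle on seeing the substrate and the pyridone. The step as drawn is `[O-:10][C@@]([NH2+:2]CCC)(OCC(F)(F)F)[C@@H](N/C=C1/C(=NN(c2ccccc2)C1=O)c1ccccc1)CCSC.[nH:1]1cccc[c:5]1=[O:6]>>c1ccccc1C1/C(=C/N[C@H]([C@@]([OH:10])(OCC(F)(F)F)[NH:2]CCC)CCSC)C(=O)N(c2ccccc2)N=1.c1cc[c:5]([n:1]c1)[OH:6]`. The drawing shows a proton relay through 2-pyridone which converts a zwitterionic tetrahedral adduct into the neutral form. The drawing has a formal positive charge on N2 and a formal negative charge on O10 in the substrate. A trifluoroethoxy group sits on the tetrahedral carbon that bears N2 and O10. The pyridone is a six-membered ring. Its ring nitrogen N1 bears H1, and its carbon C5 bears the carbonyl oxygen O6. The bonds N2-H2 and N1-H1 break, and O10-H1 and H2-O6 form. In the products O10 bears the former H1, O6 bears the former H2, and neither N2 nor O10 carries a formal charge.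

The forecaster pictured both proton transfers running in one cyclic arrangement. The forecaster reasoned that nothing would screen the charge separation across the tetrahedral carbon in the gas phase. Neutralising the substrate should therefore be strongly downhill, even though the pyridone should pay a modest cost for becoming its hydroxy tautomer. The trifluoroethoxy group should lower the basicity of the alkoxide a little, but O10 should remain a strong base. The forecaster inferred that O10 would pull H1 readily. The forecaster judged N2-H2 to be acidic too. The carbonyl oxygen of the pyridone should be a good acceptor for that proton. Such a steep descent should give an early barrier, with the reorganisation of the cyclic arrangement as almost the whole cost. The forecaster argued that the alkoxide supplied the driving force. H1 should therefore move first, with N1-H1 clearly stretched beyond a normal bond at the saddle point. H1 should be only partly handed over at that point. H2 should remain mainly on N2, with H2-O6 a short contact.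

The origin of both geometries and energies is a neural network potential, OrbMol v2. Barriers count from the minimum at the start of the path, in gas-phase electronic energy; at the reactant end the molecules lie together as one complex. The reaction itself comes with a -0.4 kcal/mol reaction energy, from start to end of the path, with the products together as one complex. At this level, and from complex to complex, the step is less downhill than the forecaster expected. For the climb, the calculation gives a 5.3 kcal/mol barrier. The blind forecast of 3.0 kcal/mol for the barrier turned out 2.3 kcal/mol too low. The barrier counts from a single conformer and arrangement of the partners, and a lower one may exist.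

GFN2-xTB supplied the Wiberg bond orders. Around H1, the reactant has N1-H1 at 1.05 Å at the path's start, and the saddle point has N1-H1 of length 1.40 Å at the saddle point. The guess of 1.20 Å for N1-H1 came out 0.20 Å too short. Bond orders at the transition state put N1-H1 with a bond order of 0.31 beside O10-H1 with a bond order of 0.55. In the new bond to O10, the saddle point shows O10-H1 at 1.11 Å at the transition state, and the product has O10-H1 measuring 1.00 Å at the path's product end. On the side of H2, the reactant has an N2-H2 distance of 1.05 Å at the path's start. N1-H1 in the transition state, 1.40 Å, is longer than N2-H2, 1.12 Å. At the transition state, the bond orders include N2-H2 with a bond order of 0.65 in the transition state and H2-O6 with a bond order of 0.24. The carbon-oxygen bond of the pyridone appears there as O6-C5 with a bond order of 1.36. The product has an H2-O6 length of 1.00 Å at the path's end, and the saddle point has H2-O6 measuring 1.43 Å at the saddle. The guess of 1.45 Å for H2-O6 lay 0.02 Å too long. The potential approximates ωB97M-V in def2-TZVPD. A shift fitted to DFT on similar steps lowered the energy of the saddle point by three tenths of a kcal/mol. The electronic energies hold no zero-point energy, while a hydrogen moves in this step.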